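`CCC(=O)[C@H:7]1[C:6](=O)[O:1][C:5]1=C(C)C`

What does each molecule of this step consist of, and which bonds between the labelled atoms differ from one side to the other? A propanoyl group and a hydrogen sit on C7 of `CCC(=O)[C@H:7]1[C:6](=O)[O:1][C:5]1=C(C)C`, C6 carries a carbonyl oxygen, and C5 carries an exocyclic double bond to a carbon with two methyl groups. As drawn, the whole step is `CCC(=O)[C@H:7]1[C:6](=O)[O:1][C:5]1=C(C)C>>CCC(=O)[CH:7]=[C:6]=O.CC(C)=[C:5]=[O:1]`. As drawn, from left to right, this step is a [2+2] cycloreversion of a 4-alkylidene beta-lactone to two ketenes. The reactant is a lactone whose four-membered ring holds three carbons and one oxygen. O1 is the ring oxygen, bonded to the carbonyl carbon C6 and to the alkylidene carbon C5, and C7 is bonded to both C6 and C5. On the product side, `CCC(=O)[CH:7]=[C:6]=O` is a ketene with the propanoyl group and the hydrogen on C7 and with C6 as its central carbon. The other product, `CC(C)=[C:5]=[O:1]`, is dimethylketene, with C5 as its central carbon and O1 as its oxygen. C7-C5 breaks and C6-O1 breaks. No pair of labelled atoms is newly bonded on the product side. C7-C6 rises to a double bond, and O1-C5 rises to a double bond. C7, the stereocentre of the reactant, is a doubly bonded carbon in the ketene.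

Reaction energies are differences between the separate, relaxed molecules of the two sides; all energies are electronic energies in the gas phase; only the level of the energy changes: the geometries are those of B3LYP-D3(BJ)/def2-SVP. For this step the calculation gives a reaction energy of 24.6 kcal/mol at M06-2X/def2-TZVP and of 26.5 kcal/mol at ωB97M-V/def2-TZVP, a shift of +1.9 kcal/mol. Within the class, over 54 counted steps, shifts run from +0.9 kcal/mol to +2.4 kcal/mol in eight cases of ten, with a median of +1.3 kcal/mol; this step is among those counted and lies inside that span. For a further step in this class, its reaction energy at M06-2X/def2-TZVP plus 1.3 kcal/mol stands for the one at ωB97M-V/def2-TZVP, with a margin of 1.1 kcal/mol, that span's farthest reach from its median; that margin is on the change of level alone. Worked on this step, 24.6 kcal/mol plus 1.3 kcal/mol makes 25.9 kcal/mol, where ωB97M-V/def2-TZVP gives 26.5 kcal/mol, 0.6 kcal/mol away, inside the margin.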